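`O=[C:5]1[CH2:3][C@:7](c2ccccc2)(c2ccoc2)[O:9]1`

At C7 of the reactant stand a phenyl group and a furyl group, the furan ring joined through a carbon two bonds from its oxygen, and next to C7 lie the methylene carbon C3 and the ring oxygen O9: `O=[C:5]1[CH2:3][C@:7](c2ccccc2)(c2ccoc2)[O:9]1>>O=[C:5]=[O:9].c1ccc([C:7](c2ccoc2)=[CH2:3])cc1`. As drawn, from left to right, this step is a loss of carbon dioxide from a beta-lactone ([2+2] cycloreversion to an alkene). The reactant is built on a four-membered ring of C5, C3, C7 and O9, closed in that order by the bond from O9 to C5. C5 is the carbonyl carbon of the lactone: it carries a doubly bonded oxygen that bears no label, and it is singly bonded to C3 and to O9. C7 is the stereocentre of the reactant, its four bonds going to four different partners. The two bonds that change most plainly in the drawing share no atom: C3-C5 breaks, and C7-O9 breaks. The ring opens into two pieces of two ring atoms each. One holds C5 and O9; O9-C5 rises to a double bond, and C5 ends with two doubly bonded oxygens in `O=C=O`. The other holds C3 and C7; C3-C7 rises to a double bond in `[CH2:3]=[C:7](c1ccccc1)c1ccoc1`, where C7 has three partners and is no stereocentre. The C3 end of this alkene is a methylene end, and its C7 end bears the phenyl and furyl groups. One level serves throughout, B3LYP-D3(BJ)/def2-SVP, and the energies are electronic; every barrier is taken from the reactant at its lowest located minimum; nothing was optimised in a solvent model: the gas-phase geometries are kept, and the energy in such a model is computed on them as they are. This step has a barrier of 25.1 kcal/mol in the gas phase and one of 17.2 kcal/mol in a conductor-like polarizable continuum model of acetonitrile, a shift of -7.9 kcal/mol with the change of medium. Across the 172 steps counted in this class, the barrier shifts by a median of -4.1 kcal/mol, in eight of ten steps by -6.8 kcal/mol to -0.6 kcal/mol; this step is one of the counted; it lies below that span. Turning to a further step of this class, the estimate of the barrier in the conductor-like model of acetonitrile is the value in the gas phase less 4.1 kcal/mol, plus or minus 3.5 kcal/mol, the farthest that the span runs from its median; such a margin leaves the continuum model's own error aside; more than half of the median shift is margin here (3.5 kcal/mol of 4.1 kcal/mol): the direction carries to a further step, the size much less so. Taking this step as the case, 25.1 kcal/mol less 4.1 kcal/mol is 21.0 kcal/mol, beside 17.2 kcal/mol computed in the conductor-like model of acetonitrile, so that 3.8 kcal/mol lies between the two, outside the margin; with nothing taken off the gap would be 7.9 kcal/mol. With the geometries unchanged, a better level, ωB97M-V/def2-TZVP, gives this step a gas-phase barrier of 32.6 kcal/mol.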